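Question: how closely can the barrier for loss of methane from `CCNC(C)N` be estimated from its class of reactions, and where does the saddle point put the three reacting bonds?

Begin with the drawn structures. The labelled reactant is `C[CH2:6][NH:7][CH:1](N)[CH3:4]`. The nitrogen N7 joins two carbon atoms. On one side stands C1, which bears an amino group and the methyl carbon C4. On the other side stands C6, which bears the hydrogen H6 and a methyl group of its own. The products are `C/[CH:6]=[NH+:7]/[CH-:1]N` and methane, `[CH4:4]`. Reading from one drawing to the other, C1-C4 breaks, C6-H6 breaks, and C4-H6 forms. The methyl carbon thus leaves C1 and takes up the hydrogen of C6 on the far side of the nitrogen. What remains is drawn with a positive formal charge on N7, a negative formal charge on C1, and a double bond from C6 to N7. The reacting atoms C1, C4, H6, C6 and N7 form a ring of five atoms at the transition state.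

By what is this reaction sorted into a class? The class is defined by the bonds that form, break and change their bond order (C4-H6 forms, C1-C4 and C6-H6 break, and C1-N7 and C6-N7 change their bond order), by one reactant molecule and by the RGD1 data set, computed anew at B3LYP-D3(BJ)/def2-SVP; nothing else is shared by rule. The numbers of the class are counted over 43 of the reactions of this class from the RGD1 data set that we have computed anew, each with a path of our own that joins its two ends.

Now an energy is wanted, and its convention comes with it: barriers are counted from the minimum at the reactant end of the path; unless something else is named they are given in electronic energy, in the gas phase, at ωB97M-V/def2-TZVP//B3LYP-D3(BJ)/def2-SVP. How close does such a card come over its own members? The count yields a mean absolute error of 5.2 kcal/mol for the card's own estimate of the barrier in electronic energy (the median of the other members), each member left out in turn. The anchor itself is a median barrier of the class of 83.9 kcal/mol in electronic energy above the minimum at the reactant end of the path, and beside it stands a 10th-percentile barrier of the class of 74.2 kcal/mol.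

What does the card say for the present reaction? Here the class card's estimate of 84.1 kcal/mol for the barrier in electronic energy above the minimum at the reactant end of the path at ωB97M-V/def2-TZVP//B3LYP-D3(BJ)/def2-SVP in the gas phase, made without this reaction, came out 5.5 kcal/mol too high. The reaction's own transition state stands at a barrier of 78.6 kcal/mol in electronic energy above the minimum at the reactant end of the path at ωB97M-V/def2-TZVP//B3LYP-D3(BJ)/def2-SVP in the gas phase. The two ends of the path are separated by a reaction energy of 47.7 kcal/mol in electronic energy between the minima at the two ends of the path at ωB97M-V/def2-TZVP//B3LYP-D3(BJ)/def2-SVP in the gas phase.

The lengths remain. How long are the three bonds at the saddle points of the class? For the forming bond the card has a median C4-H6 length of 1.47 Å at the transition states of the class, and for the bond from carbon to hydrogen that breaks it has a median C6-H6 length of 1.36 Å beside a 10th-percentile C6-H6 length of 1.31 Å. For the bond from carbon to carbon that breaks it has a 10th-percentile C1-C4 length of 2.18 Å.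

Turning to the present reaction, bond by bond: the class card's estimate of 1.47 Å for C4-H6 at the transition state, made without this reaction, came out 0.01 Å too long. The optimised saddle point has C4-H6 measuring 1.46 Å at the transition state. For the second bond, the class card's estimate of 2.61 Å for C1-C4 at the transition state, made without this reaction, came out 0.07 Å too long, and the computed geometry shows C1-C4 measuring 2.54 Å at the transition state. For the third, the class card's estimate of 1.35 Å for C6-H6 at the transition state, made without this reaction, came out 0.03 Å too short, against C6-H6 measuring 1.38 Å at the transition state.

How far have the two breaking bonds come, and where on the path does the saddle point lie? For that, bond orders are Wiberg bond orders in the IAO basis, at B3LYP-D3(BJ)/def2-SVP. By this count, at the transition state, C6-H6 is less advanced than C1-C4. As for the position on the path, this is a central transition state.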